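Follow the step `Fc1ccc(C[C:7]#[CH:9])cc1.C[BH:4]C>>C[B:4](C)/[CH:9]=[CH:7]/Cc1ccc(F)cc1` along its path: where does its transition state lie, and do its bonds change together or one after the other?

Two bonds have to be made, C9-B4 and C7-H4, and one has to be broken, B4-H4. The step drawn here, read from left to right, is a hydroboration of an alkyne by a free monomeric borane, boron and hydrogen adding to one side over four centres. In the alkyne `[CH:9]#[C:7]Cc1ccc(F)cc1`, C9 is the terminal carbon and carries its own hydrogen, while C7 carries the methylene group that links the triple bond to the para-fluorophenyl ring. In the borane `C[BH:4]C`, B4 carries two methyl groups and H4. In the drawn product `C[B:4](C)/[CH:9]=[CH:7]/Cc1ccc(F)cc1`, B4 stands on C9, the former H4 stands on C7, and C9-C7 is drawn as a double bond. No bond of the ring changes as drawn. The four reacting centres are B4, H4, C7 and C9.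

For the path below, unless something else is named, an energy here is an electronic energy at B3LYP-D3(BJ)/def2-SVP in the gas phase and a barrier is counted from the complex of the two partners. By bond order is meant the Wiberg bond order in the IAO basis.

Look at B4 and C9: in the calculation, at 2% of the stretch of the path in which the bonds change, the electronic energy at B3LYP-D3(BJ)/def2-SVP in the gas phase is 2.3 kcal/mol above the complex of the two partners, with C9-B4 at 2.27 Å (bond order 0.20), C7-H4 at 2.42 Å (0.00), B4-H4 at 1.22 Å (0.94).

Where does the transition state lie? The transition state comes at 33% of the stretch of the path in which the bonds change. The computed climb to this saddle point is a barrier of 5.5 kcal/mol at B3LYP-D3(BJ)/def2-SVP in the gas phase, in electronic energy, above the complex of the two partners. Beside it stands a barrier of 6.4 kcal/mol at ωB97M-V/def2-TZVP//B3LYP-D3(BJ)/def2-SVP in the gas phase, in electronic energy, above the complex of the two partners.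

How far have the three bonds come at the transition state? Early or late is judged here by the bond orders: on average the three forming and breaking bonds have come 27% of their way at the transition state (early under 40%, late over 60%), which makes it early; the place on the way, in per cent of the stretch, is a second measure. Set against C9-B4, how do the other two bonds stand at that point? At the transition state, C7-H4 is less advanced than C9-B4, and at the transition state, B4-H4 is less advanced than C9-B4.

Do the new bonds C9-B4 and C7-H4 change together or one after the other? Along the path C7-H4 lags behind C9-B4. For these two bonds, C9-B4 reaches half of its change at 34% of the stretch of the path in which the bonds change, and C7-H4 reaches half of its change at 50% of that stretch. For the third bond, B4-H4 reaches half of its change at 47% of that stretch. The path has a single stage.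

Now look at C7-H4 and B4-H4: in the calculation, at 73% of the stretch of the path in which the bonds change, the electronic energy at B3LYP-D3(BJ)/def2-SVP in the gas phase is 19.0 kcal/mol below the complex of the two partners, with C9-B4 at 1.58 Å (bond order 0.93), C7-H4 at 1.13 Å (0.79), B4-H4 at 1.73 Å (0.13). At 73% of that stretch the path is not yet at its end: the energy there lies 30.1 kcal/mol above the minimum at the product end of the path. For the whole step the calculation gives a reaction energy of -49.1 kcal/mol at B3LYP-D3(BJ)/def2-SVP in the gas phase, in electronic energy, between the minima at the two ends of the path.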